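You asked how this ring gets made and what it costs, and the reply opens with the groups next to the metal. Here is the step: `[Au+:4]<-1(<-[CH:6]#[C:1]1CN[C:5](CCSc1nnc(s1)-c1oc(cc1)[N+](=O)[O-])=[O:2])<-[P:3](C)(C)C>>[Au:4](/[CH:6]=[C:1]1/[O:2][C:5](CCSc2sc(nn2)-c2ccc([N+]([O-])=O)o2)=[NH+]C1)<-[P:3](C)(C)C`. In the starting complex Au4 bears trimethylphosphine. The other group on the metal is the terminal alkyne C6-C1, held side-on through both carbons. C1 carries a methylene bonded to the amide nitrogen, and that nitrogen is bonded to C5, which holds O2 as its carbonyl oxygen. Beyond C5 an ethylene chain leads to a sulfur, then to a thiadiazole ring and a nitrofuran ring. What happens here is the closure of a five-membered ring by an amide oxygen on a gold-bound alkyne. In the drawing C1-O2 forms, and Au4-C1 breaks. In the final form the ring nitrogen carries a hydrogen and Au4 holds C6 as a vinyl carbon. Both energies and geometries rest on OrbMol v2 (a neural network potential). The complex bears a single positive charge, and no counterion was included.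

The forecaster was given the structures, the type of step, the method and a remark on the start, and no number. The forecaster took the cationic gold fragment for a strong electrophile, with the phosphine keeping the metal linear and later supporting a firm gold-vinyl link to C6. It judged O2 the best nucleophile present, fed by the amide nitrogen, and saw attack at the internal carbon C1 as easy for the short tether. As O2 came in, it reasoned, gold would slide toward C6, giving a clearly slipped metal at an early to middle saddle point with the new bond still long. It put the cost mainly on ring strain, bending the alkyne and moving the metal. The charge, it argued, would pass from gold onto the new ring and spread across oxygen, carbon and nitrogen, while the remote nitrofuryl thiadiazole had little direct effect. A folded start might add a little to the barrier, it allowed, but a carbon-oxygen sigma bond and a vinyl-gold bond replacing the alkyne pi bond pointed to a clearly downhill step.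

Now for the calculated path, starting with the bond being made. At the saddle point C1-O2 is 2.17 Å, in the second minimum 1.48 Å. On C1-O2 at the saddle the forecaster named 2.10 Å, which is 0.07 Å too short. Then comes the bond being given up. Au4-C1 runs from 2.32 Å in the first minimum to 2.64 Å in the transition structure and to 3.02 Å in the second minimum. On Au4-C1 in the transition state the forecaster gave 2.65 Å, which is 0.01 Å too long. The alkyne and the carbonyl follow. C6-C1 is 1.22 Å in the first minimum, 1.24 Å at the saddle point and 1.31 Å in the second minimum. O2-C5 moves from 1.21 Å in the first minimum to 1.23 Å in the transition state and to 1.29 Å in the second minimum. The surroundings of the gold come next. Au4-C6 goes from 2.26 Å through 2.14 Å in the transition state to 2.06 Å. At the transition state the angle Au4-C6-C1 comes to 100°; it is 77° in the first minimum and 125° in the second minimum. The angle P3-Au4-C6 moves from 176° in the transition state to 175° in the second minimum. OrbMol v2 imitates ωB97M-V/def2-TZVPD; a small network taught at this level on like steps corrected the electronic energies. That leaves the cost you asked about. Gas-phase electronic energy is meant, counted from the starting form. The closure climbs a 4.8 kcal/mol barrier. The barrier belongs to a single starting conformer. On the barrier the forecaster offered 10.0 kcal/mol, which is 5.2 kcal/mol too high. Counted from the start, the final form is 11.1 kcal/mol lower, leaving a return barrier of 15.9 kcal/mol. The guess for the end minus the start, -15.0 kcal/mol, turned out 3.9 kcal/mol too low.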